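Look at `C[C:4]1=[CH:3][CH:2]=[C:7](C(=O)C(F)(F)F)[CH2:9][S:1](=O)(=O)[CH2:6]1>>C[C:4](/[CH:3]=[CH:2]\[C:7](C(=O)C(F)(F)F)=[CH2:9])=[CH2:6].O=[S:1]=O` and name the bonds to be broken and made: C9-S1 and C6-S1 are the two that break, and no pair of atoms that stands apart on the left has a bond between them on the right. As drawn, from left to right, this step is a cheletropic loss of sulfur dioxide from a 2,7-dihydrothiepine 1,1-dioxide to a hexa-1,3,5-triene whose middle double bond is cis along the chain.

What is the reactant? It is a seven-membered ring, and you walk it like this: S1, C9, C7, C2, C3, C4, C6, and back to S1. S1 carries two oxygens, each by a double bond. Its two ring neighbours, C9 and C6, are methylene carbons. As drawn, the ring holds two carbon-carbon double bonds, C3-C4 and C7-C2, linked through the single bond C2-C3. What sits on those four carbons? C7 carries a carbonyl carbon, which in turn bears the trifluoromethyl group, C4 carries a methyl group, and C2 and C3 each carry one hydrogen.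

What is new on the right? S1 now stands in a separate molecule of sulfur dioxide, bonded to its two oxygens and to no carbon. In the open chain, C9-C7 rises to a double bond, C4-C6 rises to a double bond, and C2-C3 rises to a double bond. C7-C2 drops to a single bond, and C3-C4 drops to a single bond. C9 and C6 are now methylene ends of the chain.

The two barriers are taken from the reactant at its lowest located minimum; one level serves throughout, B3LYP-D3(BJ)/def2-SVP, for geometries and harmonic frequencies too; free energies are for an ideal gas at 1 atm, 298.15 K; in this class one molecule passes through the saddle point. The Gibbs free energy of activation is the electronic barrier plus the changes in zero-point energy and thermal enthalpy, plus the entropy term, which is minus the temperature times the change in entropy. This step's barrier: 22.2 kcal/mol in electronic energy, 18.5 kcal/mol in free energy; the correction is -3.7 kcal/mol. By itself the entropy term is -1.5 kcal/mol: on one molecule's way to the saddle point, translation and nearly all rotation stay as they were. Among 109 steps of this class the correction runs from -4.7 kcal/mol to -3.1 kcal/mol in four cases of five, with -4.0 kcal/mol as its median; the step told here lies inside that range. An estimate for a further step of the class: its electronic barrier with 4.0 kcal/mol taken off, give or take 0.9 kcal/mol; at least four counted steps in five bear that out. Tried on this step: 22.2 kcal/mol with 4.0 kcal/mol taken off comes to 18.2 kcal/mol; the calculation gives 18.5 kcal/mol: 0.3 kcal/mol off, inside the margin. This step's electronic barrier is better taken from ωB97M-V/def2-TZVP, which on the same geometries gives 38.3 kcal/mol.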